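The step to judge is `C=[CH:9][O:1][N:7](C)[NH2:6]>>C[N:7]=[O:1].C=[CH:9][NH2:6]`: one molecule falls apart into two. How high is the barrier above the reactant, and what is the reaction energy? The answer is wanted in the following convention. The RGD1 data set reports no path followed from this saddle point at a DFT level; it assigned the saddle point to this reaction with a trained classifier. The saddle point and the energies are the set's: electronic energies at B3LYP-D3/TZVP in the gas phase, each side as the set optimised it, each molecule on its own. Ours, at B3LYP-D3(BJ)/def2-SVP on the set's geometries, are the bond orders (Wiberg, IAO basis) and the IAO charges.

Read the drawn structures to begin with. In the reactant the vinyl carbon C9 is bonded to O1, O1 to N7, and N7 to the amino nitrogen N6; N7 also carries a methyl group. In the products the amino group sits on the vinyl carbon, so N6-C9 forms. C9-O1 breaks and N7-N6 breaks, and the nitrogen-oxygen unit is drawn with a double bond in the nitroso product. Closing N6 onto C9 makes a ring of four reacting atoms at the transition state.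

How tight is that ring, and what does it cost? The forecaster reasoned that a four-centre shift is geometrically and orbitally awkward, so the barrier should be raised. It reasoned that the weakness of the bonds given up and products more stable than the reactant should bring the barrier down again. The forecaster thought that the enol ether carbon would not welcome the incoming lone pair, so that the fragmentation would have to develop before the new bond gained strength. It therefore expected a stretched nitrogen-nitrogen bond and a forming carbon-nitrogen bond that was still long.

The optimised saddle point has 1.65 Å for N6-C9 and 1.73 Å for C9-O1 and 1.46 Å for N7-N6 at the transition state. For the new bond, the forecast of 1.95 Å for N6-C9 is 0.30 Å longer than the calculated value. The forecast of 1.85 Å for N7-N6 is 0.39 Å longer than the calculated value. The bond orders speak to the same question: N6-C9 is further along than N7-N6 at the transition state, and the bond order of C9-O1 at the transition state, 0.55, is smaller than that of N7-N6, 0.97.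

Now the energies. The calculation gives a 58.8 kcal/mol barrier above the reactant. On the height of the climb: the blind forecast of 36.0 kcal/mol for the barrier lies 22.8 kcal/mol under the calculated value. The balance between the two sides is a reaction energy of -0.9 kcal/mol. The way back has a reverse barrier above the separate products that comes to 59.6 kcal/mol.

Answer: a barrier of 58.8 kcal/mol above the reactant at B3LYP-D3/TZVP; a reaction energy of -0.9 kcal/mol at B3LYP-D3/TZVP.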